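The bonds to be made and broken are named by the atom labels of this reaction: `N#C/[CH:7]=[CH:6]\[CH:4]=[CH2:3].CCOC(=O)[C:9]#[CH:1]>>CCOC(=O)[C:9]1=[CH:1][C@@H:7](C#N)[CH:6]=[CH:4][CH2:3]1`. The step drawn here, read from left to right, is a Diels-Alder reaction with an alkyne as the dienophile. Turning an acyl group about its bond to the alkyne carbon can give more than one saddle point, and only one of them is given here, so its barrier is not shown to be the lowest; in a check of twelve reactions of ester and ketone alkynes (b3lyp-d3bj with def2-svp, three starts each, one group turned) two or three were found, the next about as high as the lowest on ten. Two new carbon-carbon bonds have to be made, C3-C9 and C7-C1, and the drawing shows none that has to be broken outright. The diene `[CH2:3]=[CH:4]/[CH:6]=[CH:7]\C#N` is an open chain of four carbons: C3-C4 and C6-C7 are its double bonds, and C4-C6 is the single bond between them. One end of the chain, C3, is a methylene end with two hydrogens. The other end, C7, carries one hydrogen and the cyano group. The alkyne `[CH:1]#[C:9]C(=O)OCC` has its triple bond at C9-C1: C1 is the end carbon with one hydrogen, and C9 carries the ethyl ester group through its carbonyl carbon. C4-C6 rises to a double bond, C3-C4 and C6-C7 each drop to a single bond, and C9-C1 goes from triple to double. The new feature of the product `CCOC(=O)[C:9]1=[CH:1][C@@H:7](C#N)[CH:6]=[CH:4][CH2:3]1` is a six-membered carbon ring, in which C3 is a methylene, C9 bears the ester group, C1 bears one hydrogen, and C7 bears one hydrogen and the cyano group. Electronic energies in the gas phase, barriers from the separated molecules; both levels on geometries from B3LYP-D3(BJ)/def2-SVP. The barrier of this step: 17.0 kcal/mol at B3LYP-D3(BJ)/def2-SVP; 19.8 kcal/mol at B3LYP-D3(BJ)/def2-TZVP; the move, +2.8 kcal/mol. The median move among 377 steps of its class computed alike is +2.9 kcal/mol; the middle eight tenths reach from +2.1 kcal/mol to +4.0 kcal/mol: this step lies inside that span. What to allow for on a next step of this class computed alike: 1.1 kcal/mol around the barrier at B3LYP-D3(BJ)/def2-SVP with the class's median added, as in eight of ten or more of these steps. For this step the sum of 17.0 kcal/mol and the median is 19.9 kcal/mol; the barrier at B3LYP-D3(BJ)/def2-TZVP is 19.8 kcal/mol, 0.1 kcal/mol away, within the allowance; without the median the distance is 2.8 kcal/mol. None of the 377 steps counted is this step.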